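I start with what sits around the reacting atoms in `C[C:6]([O:4][C@H:2](C(=O)C(F)(F)F)[CH:5]=[CH2:8])=[CH2:1]`. O4 bridges two carbons. On one side is C6, which carries a methyl group and a double bond to the methylene end C1. On the other side is C2, a stereocentre that carries a hydrogen, the vinyl group C5-C8, and a ketone carbonyl bearing a trifluoromethyl group. I count the chain: C1, C6, O4, C2, C5, C8. Six atoms, a double bond at each end.

Now the product, `C[C:6](=[O:4])[CH2:1][CH2:8]/[CH:5]=[CH:2]\C(=O)C(F)(F)F`. C1-C8 forms. O4-C2 breaks. C6-O4 rises to a double bond, and that gives the methyl ketone. C2-C5 rises to a double bond, next to the trifluoromethyl ketone. C1-C6 drops to a single bond. C5-C8 drops to a single bond. One bond forms, one breaks, four change order. I commit to that bookkeeping.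

The reacting atoms close a ring of six atoms at the saddle point, and the optimised structure there is a boat, with the carbonyl of the trifluoromethyl ketone s-cis to the developing C2-C5 double bond.

How high is this saddle point? From which minimum do I count? Which method supplies the energy? I fix a convention before any number: what follows is electronic energy at ωB97M-V/def2-TZVP on geometries from B3LYP-D3(BJ)/def2-SVP in the gas phase wherever nothing else is named, with each barrier counted from the reactant at its lowest located minimum.

On that convention the calculation gives a 33.0 kcal/mol barrier in electronic energy above the reactant at its lowest located minimum at ωB97M-V/def2-TZVP//B3LYP-D3(BJ)/def2-SVP in the gas phase.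

Next, the starting point. The path from the saddle point runs back to a minimum of its own at the reactant end. Counting from there, I get a 29.4 kcal/mol barrier in electronic energy above the minimum at the reactant end of the path at ωB97M-V/def2-TZVP//B3LYP-D3(BJ)/def2-SVP in the gas phase.

Then the method. I keep the geometries and swap only the energy evaluation: on the geometries optimised at B3LYP-D3(BJ)/def2-SVP, the saddle point's and those of the minima on both sides, the barrier in electronic energy above the reactant at its lowest located minimum in the gas phase comes to 25.1 kcal/mol at B3LYP-D3(BJ)/def2-SVP, 26.1 kcal/mol at B3LYP/6-31G(d), 23.6 kcal/mol at B3LYP-D3(BJ)/6-31G(d), 33.4 kcal/mol at M06-2X/6-311+G(d,p) and 33.0 kcal/mol at ωB97M-V/def2-TZVP.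

I take each shift against the geometry's own method in turn. Plain functional: set against B3LYP-D3(BJ)/def2-SVP, B3LYP/6-31G(d)//B3LYP-D3(BJ)/def2-SVP raises the barrier, counted from the reactant at its lowest located minimum, by 1.1 kcal/mol, both in electronic energy in the gas phase. Same basis, corrected functional: set against B3LYP-D3(BJ)/def2-SVP, B3LYP-D3(BJ)/6-31G(d)//B3LYP-D3(BJ)/def2-SVP lowers the barrier, counted from the reactant at its lowest located minimum, by 1.4 kcal/mol, both in electronic energy in the gas phase. Finally, set against B3LYP-D3(BJ)/def2-SVP, M06-2X/6-311+G(d,p)//B3LYP-D3(BJ)/def2-SVP raises the barrier, counted from the reactant at its lowest located minimum, by 8.4 kcal/mol, both in electronic energy in the gas phase.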